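The bonds to be made and broken are read off the step as drawn, `C[C@@]1(CO)C[C@H:3]2[C:9](=O)[O:2][C@@H:8]1[CH:6]=[CH:4]2>>O=[C:9]=[O:2].C[C@@]1(CO)C[CH:3]=[CH:4][CH:6]=[CH:8]1`. As drawn, from left to right, this step is a retro-Diels-Alder loss of carbon dioxide from the bicyclic adduct of a 2-pyrone and an alkene.

Two bonds break, C3-C9 and C8-O2. The product side joins no pair of atoms that stood unbonded in the reactant: each new bond is a second bond between atoms already linked. C3-C4 rises to a double bond, C6-C8 rises to a double bond and O2-C9 rises to a double bond, while C4-C6 drops to a single bond. The reactant, `C[C@@]1(CO)C[C@@H:3]2[CH:4]=[CH:6][C@H:8]1[O:2][C:9]2=O`, is a bridged lactone with C3 and C8 at its bridgeheads. C3 carries a hydrogen, the carbonyl carbon C9, the alkene carbon C4 and a methylene group. C8 carries a hydrogen, the ring oxygen O2, the alkene carbon C6 and a ring carbon bearing a methyl group and a hydroxymethyl group. That ring carbon is bonded to the methylene group, and these two atoms form the third bridge. C9 and O2, with the carbonyl oxygen, make up the carbon dioxide, `O=C=O`. The other product, `C[C@]1(CO)[CH:8]=[CH:6][CH:4]=[CH:3]C1`, is a cyclohexadiene in which the carbon with the methyl and hydroxymethyl groups stands between C8 and the methylene group.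

By reaction energy is meant the difference between the separate, relaxed molecules of the two sides; the energies are electronic, in the gas phase; the geometries come from B3LYP-D3(BJ)/def2-SVP and stay the same at both levels. This step's reaction energy reads -4.6 kcal/mol at M06-2X/def2-TZVP and -3.0 kcal/mol at ωB97M-V/def2-TZVP; the shift is +1.6 kcal/mol. Over 384 counted steps of this class, the shift has a median of +1.8 kcal/mol, eight of ten from +1.4 kcal/mol to +2.4 kcal/mol; this step is among those counted and lies inside that span. Given a further step of the class, add 1.8 kcal/mol to its reaction energy at M06-2X/def2-TZVP to estimate the one at ωB97M-V/def2-TZVP, usually to within 0.6 kcal/mol, that span's farthest reach from its median; what the margin covers is the shift's spread among the counted steps, not the error of either level. This step by the rule: -4.6 kcal/mol plus 1.8 kcal/mol comes to -2.8 kcal/mol; at ωB97M-V/def2-TZVP the calculation gives -3.0 kcal/mol, a gap of 0.2 kcal/mol, inside the margin.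

How often such an estimate holds was counted on some computed cases of the class; for further cases it may hold less often.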